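To get from left to right in `C[C:8](C)=[N+:3]=[N-:4].C/[CH:1]=[CH:2]/[N+](=O)[O-]>>C[C:8]1(C)[N:3]=[N:4][C@@H:1](C)[C@@H:2]1[N+](=O)[O-]`, C8-C2 forms and N4-C1 forms, and those are the two bonds to make. Nothing breaks outright: C8-N3 drops to a single bond, and C2-C1 drops to a single bond as well. N3-N4 is drawn double on both sides.

Take the left partner. It is a diazo compound: C8 carries two methyl groups and is double-bonded to N3, N3 is double-bonded to the terminal nitrogen N4, and as drawn N3 bears a plus charge and N4 a minus charge. The right partner is a nitroalkene, drawn trans: C1 carries a methyl group and a hydrogen, C2 carries the nitro group and a hydrogen, and the two carbons share the double bond.

Both ends of the chain C8, N3, N4 have to find a partner. The labels say how they pair: C8 goes to C2, the carbon with the nitro group, and N4 goes to C1, the carbon with the methyl group. Walk round the product and the atoms read C8, N3, N4, C1, C2 and back to C8, so a five-membered ring closes. N3 and N4 end up joined with no formal charge on either. The nitro group stays on C2, and the two methyl groups stay on C8. Nothing leaves: every atom of both partners is in the product, nitrogen included. C1 and C2 are drawn as stereocentres in the product.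

At the saddle point the reacting atoms form a ring of five atoms. How high is the climb to get there?

No structure was relaxed in a solvent: each number there rests on single points at the gas-phase geometries and is set against the gas phase; energies are electronic, at B3LYP-D3(BJ)/def2-SVP, the barrier counted from the complex of the two partners; 0.5 kcal/mol or less counts as about the same. The calculation gives this step a barrier of 12.4 kcal/mol in the gas phase. In the conductor-like model acetonitrile lowers the barrier by 1.4 kcal/mol and toluene lowers it by 0.7 kcal/mol. In SMD acetonitrile lowers the barrier by 1.2 kcal/mol and toluene lowers it by 0.3 kcal/mol: the second counts as about the same as in the gas phase. The conductor-like model and SMD lie within 0.5 kcal/mol of each other in the barrier, for each solvent. The charges are IAO charges. The labelled atoms are the diazo carbon C8, its two nitrogens N3 and N4, and the alkene carbons C1 and C2, and at them C8-C2 forms, N4-C1 forms, C8-N3 drops to a single bond and C2-C1 drops to a single bond. Signs aside, the labelled atoms bear about as much charge at the transition state as at the reactant end of the path. Of every 100 steps computed alike whose labelled atoms bear about as much charge, signs aside, at the transition state, acetonitrile in the conductor-like model lowers the barrier in 51, leaves it about the same in 33 and raises it in 16: this step is one of the 51 with the lower barrier; in SMD acetonitrile lowers this step's barrier.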